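A: The step is `OCc1n(c(CCCC)n[c:9]1[Cl:7])Cc1ccc(-c2ccoc2C(=O)O)cc1.C1C[NH:3]CC1>>C(n1c([c:9](nc1CCCC)[NH+:3]1CCCC1)CO)c1ccc(cc1)-c1c(C(=O)O)occ1.[Cl-:7]`. C9-N3 forms and C9-Cl7 breaks. What happens here is an attack by a neutral amine on a heteroaryl carbon that carries chlorine.

B: What do the two molecules look like around those atoms?

A: The substrate carries a five-membered ring with two nitrogens. On that ring stand a butyl chain, a hydroxymethyl group, and a benzyl arm that ends in a furan carboxylic acid. C9 is the ring carbon bearing Cl7, and N3 is the nitrogen of the pyrrolidine. N3 bears one hydrogen on both sides of the step, and in the product it has a positive formal charge, beside a chloride ion.

B: What is the barrier? And which number do we mean by that, when one saddle point can be quoted in several ways?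

A: Take one convention. Throughout, gas-phase electronic energy is meant, counted from the separate molecules, unless noted. Both geometries and energies rest on a neural network potential, OrbMol v2. For this saddle point the computation gives a barrier of 30.3 kcal/mol, in electronic energy, above the isolated molecules. The barrier rests on one initial conformer.

B: That is the bare electronic energy. What happens with free energy?

A: The free energy here treats low modes after Grimme. Each vibration's entropy lies between that of a harmonic oscillator and that of a free rotor, the softer vibrations standing closer to the rotor, while zero-point energy and enthalpy stay harmonic. On that treatment the step has a barrier of 45.6 kcal/mol, in free energy (1 atm, 298 K, low modes treated after Grimme), above the separate molecules. On the scale of free energy, the barrier counted from the separated molecules lies 15.3 kcal/mol higher than in electronic energy.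

B: Two molecules react here. They can be counted apart or as a pair lying together, so how does the number change?

A: The electronic barrier is 5.7 kcal/mol higher from the complex of the two partners than from the isolated molecules. That count gives a barrier of 36.0 kcal/mol, in electronic energy, above the complex of both partners. In free energy it gives a barrier of 37.6 kcal/mol, in free energy, above the partners' complex.

B: And where does the step lead?

A: This step has a -21.9 kcal/mol reaction energy, in electronic energy, from one end of the path to the other, the products lying together as an ion pair (the zero here is the complex, not the separate molecules). The potential stands in for ωB97M-V with def2-TZVPD. The energy of the saddle point was lowered by three tenths of a kcal/mol, to match DFT on like steps.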